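Which bonds have to be made and broken, by atom label, in `CC(C)Cc1cc[n:8][c:4]([N:2]=[N+:6]=[N-:5])c1>>CC(C)Cc1cc[n:8]2[c:4](c1)[n:2][n:6][n:5]2`?

The step drawn here, read from left to right, is an azide-tetrazole ring closure.

Start with the one new bond, N8-N5. It joins the ring nitrogen N8 to N5, the free end of the azide group. No bond is drawn as breaking.

The reactant is a pyridine with two substituents. C4, a ring carbon bonded to N8, carries the azide group, an open chain of three nitrogens in the order N2, N6, N5, with N2 attached to C4. N6 bears a formal positive charge and N5 a formal negative charge. N8 has two ring neighbours and no substituent. The other substituent, an isobutyl group, stands on the ring carbon opposite N8.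

The product is a bicycle with no formal charges: a six-membered ring fused to a five-membered ring of four nitrogens and one carbon. The two rings share N8 and C4, and the former azide chain now belongs to the ring that runs from N8 through C4, N2 and N6 to N5. N8 is bonded to three ring atoms: C4, N5 and a ring carbon. In the drawing with localised double bonds, C4-N2 rises to a double bond, N2-N6 drops to a single bond, and C4-N8 ends as a single bond.

All energies are electronic energies in the gas phase; the two levels differ in how the energy is computed, not in the structures: the geometries are those of B3LYP-D3(BJ)/def2-SVP; each reaction energy is taken between the reactant and the product, each at its lowest located minimum. For this step the calculation gives a reaction energy of 1.8 kcal/mol at B3LYP/def2-SVP and of 1.0 kcal/mol at B3LYP-D3(BJ)/def2-SVP, a shift of -0.8 kcal/mol. Among the 401 steps counted for this class, the same change of level shifts the reaction energy by -0.8 kcal/mol in the median, by -1.2 kcal/mol to -0.3 kcal/mol in eight of ten; this step, one of those counted, lies inside that span. For a further step of this class, the estimate of the reaction energy at B3LYP-D3(BJ)/def2-SVP is the value at B3LYP/def2-SVP less 0.8 kcal/mol, with a margin of 0.5 kcal/mol, as far as that span reaches from the median; the margin is on the shift between the two levels alone, not on how accurate either level is. On this step 1.8 kcal/mol less 0.8 kcal/mol gives 1.0 kcal/mol, which is the value computed at B3LYP-D3(BJ)/def2-SVP to the tenth. With the geometries unchanged, a better level, ωB97M-V/def2-TZVP, gives this step a reaction energy of -4.7 kcal/mol. In electronic energy the step is therefore downhill, not uphill.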